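`C[Si](C)(C)/[CH:5]=[CH:4]/[CH:3]=[CH2:1].N#C[C:8]#[CH:6]>>C[Si](C)(C)[C@@H:5]1[CH:4]=[CH:3][CH2:1][CH:6]=[C:8]1C#N`

`CC(C)(C)/[CH:5]=[CH:4]/[CH:3]=[CH2:1].N#C[C:8]#[CH:6]>>CC(C)(C)[C@@H:5]1[CH:4]=[CH:3][CH2:1][CH:6]=[C:8]1C#N`

As drawn, from left to right, either reaction is a Diels-Alder reaction with an alkyne as the dienophile.

The trimethylsilyl member and the tert-butyl member share one partner and one set of reacting atoms. The partner is a terminal alkyne: C6 carries a hydrogen, and C8 carries a cyano group. The other molecule in each is an open-chain diene of four carbons, C1, C3, C4 and C5, with an unsubstituted methylene end at C1. Two bonds form, C1-C6 and C5-C8, and as drawn no bond breaks. The bonds already present are redrawn: C1-C3 drops to a single bond, C4-C5 drops to a single bond, C3-C4 rises to a double bond, and C6-C8 goes from triple to double. The one group that is changed stands on C5: a trimethylsilyl group in the trimethylsilyl member, a tert-butyl group in the tert-butyl member. C5 gains a bond, so the group stands directly on a reacting carbon. Each product is a six-membered carbon ring, made up of C1, C3, C4, C5, C8 and C6, with double bonds at C3-C4 and C6-C8. C1 is now a ring methylene, C5 holds the changed group and one hydrogen, and the cyano group on C8 stands next to it.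

One set of geometries, from B3LYP-D3(BJ)/def2-SVP, serves both kinds of energy, and the harmonic frequencies come from there too; the barriers are given at B3LYP-D3(BJ)/def2-SVP, in the gas phase, all of them; a gap is called only where it is larger than 1.0 kcal/mol; for either member a barrier is the height above the separated molecules; the zero-point-corrected energy is the electronic energy plus the zero-point energy of the harmonic vibrations.

In electronic energy the calculation gives 11.2 kcal/mol for the trimethylsilyl member and 12.9 kcal/mol for the tert-butyl member: the trimethylsilyl member has the lower barrier, by 1.7 kcal/mol.

The barriers in the zero-point-corrected energy are 12.4 kcal/mol for the trimethylsilyl member and 14.0 kcal/mol for the tert-butyl member; the trimethylsilyl member's is the lower by 1.6 kcal/mol.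

The trimethylsilyl member's barrier moves by +1.2 kcal/mol from electronic energy to the zero-point-corrected energy, the tert-butyl member's by +1.1 kcal/mol: the gap (the tert-butyl member's barrier less the trimethylsilyl member's) goes from +1.7 kcal/mol to +1.6 kcal/mol and so moves by 0.1 kcal/mol.

Over 97 counted pairs, made of 133 reactions of this class, by size, the median move is 1.1 kcal/mol for a barrier and 0.1 kcal/mol for a gap, and eight gaps of ten move by 0.3 kcal/mol or less; counted over the 62 pairs whose gap is called in electronic energy: the same order in the zero-point-corrected energy in 61, the other order in none, too close to call in 1; this pair is one of those counted.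

Should a further pair of this class come up, the estimate of the gap in the zero-point-corrected energy is the gap in electronic energy, to within 0.3 kcal/mol in eight cases of ten; a barrier by itself moves by 1.1 kcal/mol in the median, at least twice as far as a gap (0.1 kcal/mol); these numbers leave aside how near the harmonic treatment comes to the truth.

The gap of this pair moves by 0.1 kcal/mol, which lies within the 0.3 kcal/mol that covers eight cases of ten; the trimethylsilyl member has the lower barrier in electronic energy and in the zero-point-corrected energy alike: the order holds.

How often such an estimate holds was counted on some computed cases of the class; for further cases it may hold less often.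

On the same geometries the more reliable ωB97M-V/def2-TZVP gives electronic barriers of 19.4 kcal/mol for the trimethylsilyl member and 20.7 kcal/mol for the tert-butyl member.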